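`C[C:5]([CH3:9])=[CH:10][C-:8](C)[N+:4]#[C:3]c1ccc(Br)cc1`

H9-C3 has to be made and H9-C9 has to be broken in the reaction `C[C:5]([CH3:9])=[CH:10][C-:8](C)[N+:4]#[C:3]c1ccc(Br)cc1>>C[C:5](=[CH2:9])/[CH:10]=[C:8](C)\[N:4]=[CH:3]\c1ccc(Br)cc1`. The step drawn here, read from left to right, is a [1,6] shift of hydrogen from a methyl group, cis to the dipole on the far carbon of the vinyl group, to the nitrile carbon of a C-vinyl nitrile ylide, giving a 2-azatriene. The reactant is an overall neutral molecule with two formal charges: C8 carries the negative charge and its neighbour N4 the positive one. N4 is triply bonded to C3, whose one other partner is a para-bromophenyl group, and C3 bears no hydrogen. C8 also bears a methyl group and is joined to C10, a carbon with one hydrogen that stands in a double bond to C5. C5 carries two methyl groups, and one of them is C9, with H9 among its three hydrogens. The product is an uncharged azatriene, a chain running through C9, C5, C10, C8, N4 and C3 with three double bonds along it. C3 there holds the former H9, the aryl group and a double bond to N4. C9 is a terminal methylene group with two hydrogens. C9-C5 rises to a double bond, C5-C10 drops to a single bond, and C10-C8 rises to a double bond. As drawn, C5 and N4 stand cis across the new double bond between C10 and C8, and C8 and the aryl group stand trans across the double bond between N4 and C3. The formal charges of the reactant are gone on the product side. The energies are electronic, in the gas phase; the two levels differ in how the energy is computed, not in the structures: the geometries are those of B3LYP-D3(BJ)/def2-SVP; reaction energies are differences between the reactant and the product, each at its lowest located minimum. From B3LYP-D3(BJ)/def2-SVP to ωB97M-V/def2-TZVP this step's reaction energy goes from -25.2 kcal/mol to -27.0 kcal/mol: the reaction energy shifts by -1.8 kcal/mol. In this class, with 166 steps counted, shifts run from -5.5 kcal/mol to -2.6 kcal/mol in eight cases of ten, with a median of -4.0 kcal/mol; this step, one of those counted, lies over that span. Given a further step of the class, the class's rule gives that step's reaction energy at ωB97M-V/def2-TZVP as the one at B3LYP-D3(BJ)/def2-SVP less 4.0 kcal/mol; 1.5 kcal/mol is the margin, as far as that span reaches from the median; it is the shift's spread that the margin measures: how near either level comes to the true value is another matter. Worked on this step, -25.2 kcal/mol less 4.0 kcal/mol makes -29.2 kcal/mol, where ωB97M-V/def2-TZVP gives -27.0 kcal/mol, 2.2 kcal/mol away, outside the margin; taken over unchanged, the value at B3LYP-D3(BJ)/def2-SVP would lie 1.8 kcal/mol from the one at ωB97M-V/def2-TZVP: closer than the rule's estimate.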